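Start with what you can read off the drawing, `O/[N:4]=[CH:5]\O.C/[CH:3]=[CH:8]\N>>C[CH:3]1[CH:5](O)[N:4](O)[CH:8]1N`: a hydroxyl group sits on N4, another on C5, a methyl group on C3 and an amino group on C8. Sorted by what happens to the bonds, this step stands with steps that start from two molecules, from a public data set, recomputed alike, in which likewise a carbon-carbon bond forms, a carbon-nitrogen bond forms, a carbon-carbon double bond becomes a single bond and a carbon-nitrogen double bond becomes a single bond. For the class it counts which bonds change and which of them share an atom, nothing else in the molecules; no member has more than 10 non-hydrogen atoms. What are the two molecules? One, `O/[CH:5]=[N:4]\O`, has four heavy atoms: C5 and N4 share a double bond, each of them carries an oxygen, and C5 also carries a hydrogen. The other, `C/[CH:3]=[CH:8]\N`, has C3 and C8 joined by a double bond, with one hydrogen on each of these carbons. Which atoms meet? C3 meets C5, and C8 meets N4, so the carbon with the methyl group pairs with the carbon that has the hydroxyl group, while the carbon with the amino group pairs with the nitrogen. Two bonds form, C3-C5 and C8-N4. C8-C3 drops to a single bond, and C5-N4 drops to a single bond. What is new in the product? A four-membered ring of three carbons and one nitrogen, in which C3 bears the methyl group, C5 and N4 a hydroxyl group each, and C8 the amino group. Gas phase, electronic energies, barriers from the separated molecules; the geometries come from B3LYP-D3(BJ)/def2-SVP. This step's barrier is 48.0 kcal/mol at M06-2X/def2-TZVP and 46.7 kcal/mol at ωB97M-V/def2-TZVP: it moves by -1.3 kcal/mol. Over 85 steps of the class, computed alike, that change has a median of -1.0 kcal/mol; its middle eight tenths run from -2.0 kcal/mol to -0.4 kcal/mol: this step lies inside that span. For a next step of this class computed alike, add the class's median to its barrier at M06-2X/def2-TZVP and allow 1.0 kcal/mol either way for the barrier at ωB97M-V/def2-TZVP: of the steps counted, eight of ten or more bear that out. If nothing is added, this step's barrier at M06-2X/def2-TZVP is 1.3 kcal/mol off the one at ωB97M-V/def2-TZVP; with the median added the sum reads 47.0 kcal/mol and misses by 0.3 kcal/mol: within the allowance. This step belongs to the 85 steps counted.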